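Which bonds have to be made and broken in `N#CC/[CH:5]=[CH:7]/[CH2:6][O:2][C:3]#[N:1]>>N#CC[C@@H:5]([CH:7]=[CH2:6])[N:1]=[C:3]=[O:2]`, and what does each reacting atom bear at the end?

N1-C5 has to be made and O2-C6 has to be broken. The step drawn here, read from left to right, is a [3,3]-sigmatropic rearrangement of an allylic cyanate or thiocyanate to an isocyanate or isothiocyanate.

Start with the reactant, `N#CC/[CH:5]=[CH:7]/[CH2:6][O:2][C:3]#[N:1]`, and read along its chain. It begins with a cyano group on a methylene carbon, and that methylene carbon is attached to C5. C5 carries one hydrogen and is joined by a double bond to C7, which also carries one hydrogen. This double bond is drawn trans, with the cyanomethyl group on C5 and the methylene carbon C6 on C7. C6 bears two hydrogens and is bonded to O2. O2 is bonded to C3, and C3 is joined by a triple bond to the terminal nitrogen N1.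

Now take the reacting atoms. At the saddle point N1, C3, O2, C6, C7 and C5 form a ring of six atoms. N1-C5 is the new bond, and O2-C6 is lost. In the same step, C7-C5 drops to a single bond, C6-C7 rises to a double bond, C3-O2 rises to a double bond, and N1-C3 goes from a triple bond to a double bond. The cyano group and the methylene carbon that holds it take no part in these changes.

What is new in the product, `[CH2:6]=[CH:7][C@H:5](CC#N)[N:1]=[C:3]=[O:2]`, is the stereocentre at C5, which now bears a hydrogen, the cyanomethyl group, N1 of the isocyanate group and a vinyl group ending in C6.

Geometries from B3LYP-D3(BJ)/def2-SVP; on them electronic energies in the gas phase, barriers from the reactant at its lowest located minimum. 21.5 kcal/mol at M06-2X/def2-TZVP, 18.3 kcal/mol at ωB97M-V/def2-TZVP: this step's barrier moves by -3.2 kcal/mol between the two. Its class, 165 steps computed alike, has a median of -2.2 kcal/mol for that change, with eight of ten from -2.8 kcal/mol to -1.1 kcal/mol: this step lies under the lower end of that span. What to allow for on a next step of this class computed alike: 1.1 kcal/mol around the barrier at M06-2X/def2-TZVP with the class's median added, as in eight of ten or more of these steps. On this step itself 21.5 kcal/mol with the median added gives 19.3 kcal/mol, 1.0 kcal/mol from the 18.3 kcal/mol at ωB97M-V/def2-TZVP: within that allowance.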